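The structures as drawn show one difference and only one. In the methoxy member, `CO[c:7]1[cH:3][cH:1]o[cH:9]1`, a five-membered ring with one oxygen atom carries a methoxy group on C7; in the bromo member, `Brc1ccoc1`, the same ring carries a bromine atom on that carbon. The partner in both cases is `[CH2:8]=[C:2](C)[N+](=O)[O-]`, with a methyl group and a nitro group on C2 and a methylene end at C8.

Two bonds form, C1-C8 and C9-C2. The group therefore sits on an atom that receives neither new bond, directly next to C9, which receives one. Its carbon is still involved in the change: C3-C7 rises to a double bond and C7-C9 drops to a single bond, while C1-C3 and C8-C2 each drop to a single bond. What does exchanging the group on C7 do to the barrier? Does the exchange reach the new bond at C9, the new bond at C1, or neither?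

The barrier comes first, and with it a convention: what follows is electronic energy at ωB97M-V/def2-TZVP on geometries from B3LYP-D3(BJ)/def2-SVP in the gas phase wherever nothing else is named, with each barrier counted from the separated molecules. In the calculation, from the bromo member to the methoxy member the barrier in electronic energy above the separated molecules at ωB97M-V/def2-TZVP//B3LYP-D3(BJ)/def2-SVP in the gas phase goes down by 3.5 kcal/mol, from 18.0 kcal/mol to 14.5 kcal/mol.

Next come the two transition states. The methoxy member has an endo transition state, its reacting atoms forming a ring of six atoms; the bromo member has an endo transition state with a ring of six atoms as well. For the discussion of bonds and atoms, by bond order is meant the Wiberg bond order in the IAO basis, by charge the IAO charge, at B3LYP-D3(BJ)/def2-SVP.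

C9 stands next to the group, and the bond to ask about is C9-C2. How does it stand against the other new bond in each member? The optimised structures answer this one member at a time: at the transition state of the methoxy member, C9-C2 is less advanced than C1-C8. In the other member, C1-C8 is further along than C9-C2 at the transition state of the bromo member.

What sits on C9 itself? The calculation shows C9 with a charge of 0.04 e at the transition state of the methoxy member, set beside C9 with a charge of 0.06 e at the transition state of the bromo member.

Several further measures can be set side by side, and for these the two members are about the same in the mean share of their change in bond order that the two forming bonds have made, the charge on C1, the charge on C8, the charge on C2 and the synchronicity, all at the transition state.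

Where does the step end? Between the two products, the reaction energy in electronic energy between the separate, relaxed molecules of the two sides at ωB97M-V/def2-TZVP//B3LYP-D3(BJ)/def2-SVP in the gas phase for the bromo member, -17.1 kcal/mol, is higher than that for the methoxy member, -21.6 kcal/mol.

In a second evaluation of the barrier, the barrier in electronic energy above the separated molecules at B3LYP-D3(BJ)/def2-SVP in the gas phase for the methoxy member, 8.1 kcal/mol, is lower than that for the bromo member, 13.0 kcal/mol.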